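`COC(OC)[C:8](/[CH:5]=[N:7]/C)=[CH:4]/[O:9][C:3](C)=O`

In the reactant, C3 is the carbonyl carbon of an acetyl group and is attached through O9 to the enol carbon C4. C4 is double-bonded to C8, which also carries a dimethoxymethyl group and C5. C5 is double-bonded to N7, and N7 bears a methyl group. The reaction as drawn is `COC(OC)[C:8](/[CH:5]=[N:7]/C)=[CH:4]/[O:9][C:3](C)=O>>COC(OC)/[C:8](=[CH:5]/[N:7](C)[C:3](C)=O)[CH:4]=[O:9]`. The step drawn here, read from left to right, is a 1,5-shift of an acyl group from oxygen to nitrogen. N7-C3 forms and O9-C3 breaks. In the drawn product, C4-O9 rises to a double bond and C5-C8 rises to a double bond, while C8-C4 drops to a single bond and N7-C5 drops to a single bond.

From the structures one would expect the imine nitrogen N7 to be only a modest nucleophile and the acetate carbon C3 to be only moderately electrophilic. The forecaster reasoned that N7-C3 would change first and that O9-C3 would lengthen only then. The path should then run in two stages, an addition and a departure, through one saddle. The forecaster argued that a weak nucleophile and charge building up without solvent would place the transition state near the middle with a tetrahedral-like C3. The forecaster judged the height of the barrier by weighing the weak nucleophile against the favourable geometry and the conjugation that should be gained.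

Energies are given in electronic energy at B3LYP-D3(BJ)/def2-SVP in the gas phase, unless something else is named, and a barrier is counted from the minimum at the reactant end of the path. Bond orders are Wiberg bond orders in the IAO basis and charges are IAO charges. The bonds to watch from here on are N7-C3 and O9-C3. 1% into the stretch of the path in which the bonds change, the electronic energy at B3LYP-D3(BJ)/def2-SVP in the gas phase stands at 1.8 kcal/mol above the minimum at the reactant end of the path; N7-C3 is 2.40 Å long (bond order 0.08), O9-C3 is 1.40 Å long (0.93).

Where on the path does the transition state lie? The transition state comes at 32% of the stretch of the path in which the bonds change. How far have the bond changes come at that point? The blind forecast that the transition state would be central does not hold: judged by how far the bond changes have come at the transition state, 34% on average (under 40% early, over 60% late), the transition state is early; the per cent of the stretch says where it lies on the way, which is another measure. For the profile as a whole, the blind forecast that the path would run in two stages does not hold: the path has a single stage.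

Do N7-C3 and O9-C3 change together or one after the other? N7-C3 is half changed at 37% of the stretch of the path in which the bonds change, and O9-C3 is half changed at 43% of that stretch. The blind forecast that N7-C3 would change before O9-C3 along the path has the numbers leaning in its favour: they put N7-C3 ahead, though not by enough on every measure for a firm call.

The climb to the transition state comes out as a barrier of 9.0 kcal/mol in electronic energy above the minimum at the reactant end of the path at ωB97M-V/def2-TZVP//B3LYP-D3(BJ)/def2-SVP in the gas phase. The path's own profile has a barrier of 6.6 kcal/mol in electronic energy above the minimum at the reactant end of the path at B3LYP-D3(BJ)/def2-SVP in the gas phase. The blind forecast of 28.0 kcal/mol for the barrier in electronic energy above the minimum at the reactant end of the path at B3LYP-D3(BJ)/def2-SVP in the gas phase was 21.4 kcal/mol too high.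

The bonds to read next are N7-C3 and O9-C3. 75% into the stretch of the path in which the bonds change, the electronic energy at B3LYP-D3(BJ)/def2-SVP in the gas phase stands at 5.8 kcal/mol below the minimum at the reactant end of the path; N7-C3 is 1.46 Å long (bond order 0.92), O9-C3 is 2.35 Å long (0.07). The point at 75% of that stretch is not the path's end: its energy stands 2.8 kcal/mol above the minimum at the product end of the path. The calculation gives a -8.6 kcal/mol reaction energy in electronic energy between the minima at the two ends of the path at B3LYP-D3(BJ)/def2-SVP in the gas phase.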